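Step to work through, as drawn: `CO[C:9]1=[N:2][C@@H:5](C)[CH2:6]1>>CO[C:9](/[N:2]=[CH:5]/C)=[CH2:6]`. Bonds to make and break: C6-C5 breaks, and that is the one bond that goes. Nothing forms between atoms that start out unbonded. The other three changes are changes of order on links that stay in place: C6-C9 rises to a double bond, N2-C5 rises to a double bond, and C9-N2 drops to a single bond.

Now the two molecules. The reactant, `CO[C:9]1=[N:2][C@@H:5](C)[CH2:6]1`, is a ring of four atoms, running C9, N2, C5, C6 and back to C9, with its one double bond between C9 and N2. The product, `[CH2:6]=[C:9](/[N:2]=[CH:5]/C)OC`, is an open chain with the same four atoms in a row: C6, C9, N2, C5. It has two double bonds, one at each end of that row, joined through C9-N2.

The step drawn here, read from left to right, is a four-electron ring opening of a 1-azetine.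

Bookkeeping for the electrons, read off the drawings: the pair of C6-C5 goes into the C6-C9 link, and the second pair of the C9-N2 double bond goes into the N2-C5 link. Four atoms take part, and the ring is gone in the product.

What sits on those atoms, as drawn. C9 carries the methoxy group, through its oxygen, in both molecules, and it has no hydrogen. That puts the methoxy group on the atom between N2 and C6. N2 carries no group at all. C5 is one end of the breaking bond, and in the reactant it bears a methyl group and a hydrogen and is drawn as a stereocentre. In the product C5 keeps that methyl group and that hydrogen, and with its double bond to N2 it is a stereocentre no longer. C6, the other end of the breaking bond, is a methylene carbon in both molecules, with two hydrogens and nothing else, and in the product it is the terminal carbon of the carbon-carbon double bond. So the two ends of the breaking bond differ by one methyl group, and the methoxy group stands one atom away from C6 and across the ring from C5.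

Counted from the minimum at the reactant end of the path, the energies are electronic, at B3LYP-D3(BJ)/def2-SVP in the gas phase; how far a bond has come is measured by the share made of its change in Wiberg bond order from end to end of the path. The barrier comes to 34.2 kcal/mol, the reaction energy to +2.2 kcal/mol. The saddle point in numbers: C6-C5 2.17 Å (bond order 0.55). The breaking bond has come 48% of its way at the saddle point; the 284 steps of its class computed alike show a median of 46%, eight of ten between 44% and 50%: this step lies inside that span. Of these steps the half with a reaction energy of -6.2 kcal/mol or under has its saddle points at a median of 45%, the other half at 47%: in this class the bonds have come less far at the saddle points of the more downhill steps; this step is of the less downhill half. The 87 classes computed alike, cut in three by their median reaction energies: in the most downhill third (-107.9 kcal/mol to -31.5 kcal/mol) the classes' saddle points lie at a median of 27%, in the middle third at 39%, in the third at the uphill end (-9.5 kcal/mol to +39.7 kcal/mol) at 51%; this step's class, at -6.2 kcal/mol, is of the last third; for related steps textbooks know this direction, the more downhill the earlier the saddle point, as the Hammond postulate. On a next step of this step's class allow for 4 points to either side of the class's median: eight of ten or more of its steps lie within that; less far the more downhill that next step is.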